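`C/[CH:2]=[CH:7]/[CH:1]=[CH2:5].O=C1NC(=O)[CH:6]=[CH:9]1`

What changes in this cycloaddition when the methyl group on C2 of the diene is replaced by a methylthio group?

Let us begin with the drawing: `C/[CH:2]=[CH:7]/[CH:1]=[CH2:5].O=C1NC(=O)[CH:6]=[CH:9]1>>C[C@H:2]1[CH:7]=[CH:1][CH2:5][C@H:9]2C(=O)NC(=O)[C@@H:6]12`. The diene `C/[CH:2]=[CH:7]/[CH:1]=[CH2:5]` carries its methyl group on C2, one of its two end carbons. Its other end, C5, is a bare methylene end, and the inner carbons C1 and C7 carry no group. In the dienophile `O=C1NC(=O)[CH:6]=[CH:9]1`, each of C6 and C9 is bonded to a carbonyl carbon. Two bonds form: C5-C9 and C2-C6. C1-C7 rises to a double bond. C5-C1 drops to a single bond, C7-C2 drops to a single bond, and C9-C6 drops to a single bond. The group that varies therefore stands on an atom that gains a bond. In the second member the diene is `CS/[CH:2]=[CH:7]/[CH:1]=[CH2:5]`, with sulfur on C2 in place of the methyl carbon.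

The forecaster reasoned that the two carbonyl groups would make the dienophile's double bond electron-poor. It reasoned that a push of electron density toward the diene's ends should ease the approach. The forecaster judged the methyl group a weak donor that would give only a slight push. It reasoned that the sulfur lone pair would conjugate directly with the diene and push far harder. The forecaster expected the methylthio member to have the clearly lower barrier, and it guessed a definite size for the gap.

Unless the sentence names something else, read every energy as electronic energy at ωB97M-V/def2-TZVP on geometries from B3LYP-D3(BJ)/def2-SVP in the gas phase and every barrier as measured from the separated molecules. The blind forecast that the methylthio member would have the lower barrier holds: the barrier in electronic energy above the separated molecules at ωB97M-V/def2-TZVP//B3LYP-D3(BJ)/def2-SVP in the gas phase for the methylthio member, 9.6 kcal/mol, is lower than that for the methyl member, 11.1 kcal/mol. On the size of the gap, the blind forecast of 2.5 kcal/mol for the gap by which the methylthio member would lie below the other, both barriers taken in electronic energy above the separated molecules at ωB97M-V/def2-TZVP//B3LYP-D3(BJ)/def2-SVP in the gas phase, came out 1.0 kcal/mol too large, which counts as a hit. Across the one change on C2, the barrier in electronic energy above the separated molecules at ωB97M-V/def2-TZVP//B3LYP-D3(BJ)/def2-SVP in the gas phase of the methylthio member lies 1.5 kcal/mol below that of the methyl member.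

Now we can look inside each transition state. Charges are IAO charges and bond orders are Wiberg bond orders in the IAO basis, at B3LYP-D3(BJ)/def2-SVP. The group stands on C2, and the bond to ask about is C2-C6. At the transition state of the methylthio member, C2-C6 is less advanced than C5-C9. For the evenness of the two forming bonds, the synchronicity at the transition state of the methyl member, 0.90, is larger than that at the transition state of the methylthio member, 0.71. The two members are about the same in the mean share of their change in bond order that the two forming bonds have made, the charge on C5 and the charge on C9, all at the transition state. The transition state is early in both members.

What about the atom that carries the group? The charge on C2 at the transition state of the methyl member, -0.07 e, is more positive than that at the transition state of the methylthio member, -0.22 e. Its bonding partner shows C6 with a charge of -0.21 e at the transition state of the methyl member, beside C6 with a charge of -0.23 e at the transition state of the methylthio member.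

As for where the step ends, the reaction energy in electronic energy between the separate, relaxed molecules of the two sides at ωB97M-V/def2-TZVP//B3LYP-D3(BJ)/def2-SVP in the gas phase for the methylthio member, -45.6 kcal/mol, is higher than that for the methyl member, -47.4 kcal/mol. Finally, for the two barriers once more, the barrier in electronic energy above the separated molecules at B3LYP-D3(BJ)/def2-SVP in the gas phase for the methylthio member, 1.8 kcal/mol, is lower than that for the methyl member, 4.4 kcal/mol.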